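Take the structures as drawn: `C/[N:4]=[C:6](\c1ccc(F)cc1)[N:2]=[N+:3]=[N-:1]>>C[n:4]1[c:6](-c2ccc(F)cc2)[n:2][n:3][n:1]1`. N4 carries a methyl group. Its double-bond partner, C6, carries a fluorophenyl group and, through N2, the azide chain N2, N3, N1. The end of that chain, N1, and the methyl-bearing N4 are the two atoms that have to meet. On the right side, N4-N1 is a new bond, and N4, C6, N2, N3 and N1 make up a five-membered ring. As drawn, from left to right, this step is an azide-tetrazole ring closure.

What has to be known before anyone quotes a barrier for this step? A barrier belongs to some level, and that level has to be named. The saddle point and the minima on both sides were optimised at B3LYP-D3(BJ)/def2-SVP, and each other level in this account is a single point on those structures. That leaves three open questions. How high is the barrier at the level of the optimisation? What do the two single points give? And how far does each of them stand from the level of the optimisation?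

Barriers are counted from the reactant at its lowest located minimum; unless something else is named they are given in electronic energy, in the gas phase, at B3LYP-D3(BJ)/def2-SVP. The step has to pass a barrier in electronic energy above the reactant at its lowest located minimum at B3LYP-D3(BJ)/def2-SVP in the gas phase that comes to 13.0 kcal/mol. A sceptic asks for a second opinion, and next comes a barrier in electronic energy above the reactant at its lowest located minimum at B3LYP/6-31G(d)//B3LYP-D3(BJ)/def2-SVP in the gas phase that comes to 12.1 kcal/mol. And the remaining level? There the step shows a barrier in electronic energy above the reactant at its lowest located minimum at M06-2X/6-31G(d)//B3LYP-D3(BJ)/def2-SVP in the gas phase that comes to 14.6 kcal/mol.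

A barrier leaves open where the step ends. What energy lies between the two sides? The calculation has a reaction energy of -17.9 kcal/mol in electronic energy between the separate, relaxed molecules of the two sides at B3LYP-D3(BJ)/def2-SVP in the gas phase. The next single point brings a reaction energy of -20.3 kcal/mol in electronic energy between the separate, relaxed molecules of the two sides at B3LYP/6-31G(d)//B3LYP-D3(BJ)/def2-SVP in the gas phase. The remaining one brings a reaction energy of -24.5 kcal/mol in electronic energy between the separate, relaxed molecules of the two sides at M06-2X/6-31G(d)//B3LYP-D3(BJ)/def2-SVP in the gas phase.

Back to the barrier, and to the size of the gaps: what separates each single point from the level of the optimisation? In electronic energy in the gas phase, the change from B3LYP-D3(BJ)/def2-SVP to B3LYP/6-31G(d)//B3LYP-D3(BJ)/def2-SVP moves the barrier, counted from the reactant at its lowest located minimum, by 0.9 kcal/mol, which counts as about the same. For the remaining level, in electronic energy in the gas phase, the change from B3LYP-D3(BJ)/def2-SVP to M06-2X/6-31G(d)//B3LYP-D3(BJ)/def2-SVP raises the barrier, counted from the reactant at its lowest located minimum, by 1.6 kcal/mol.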